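The question is how high the barrier of the step `CO[C@H:1]1[C:5](=O)[CH:2]=[C:6]1[N+](=O)[O-]>>CO/[CH:1]=[C:6](\[N+](=O)[O-])[CH:2]=[C:5]=O` stands, how long the breaking bond is at the transition state, and where on the path that transition state lies.

On seeing the structures the forecaster reasoned that the substituents would decide how easily the ring opens. The reactant `CO[C@H:1]1[C:5](=O)[CH:2]=[C:6]1[N+](=O)[O-]` is a four-membered carbon ring. C1 carries a methoxy group and one hydrogen, C5 is a carbonyl carbon, C2 and C6 share the ring double bond, and C6 carries the nitro group. The product is the open chain `CO/[CH:1]=[C:6](/[CH:2]=[C:5]=O)[N+](=O)[O-]`. C5-C1 breaks, C5-C2 and C6-C1 each rise to a double bond, and C2-C6 drops to a single bond.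

The step drawn here, read from left to right, is an electrocyclic ring opening of a cyclobutenone to a vinylketene.

The forecaster reasoned that the lone pairs of the methoxy group would feed electron density into the stretching C5-C1 bond and stabilize the transition state if the group rotated outward. It judged the product as drawn to be the outward-rotated one. The nitro group on C6 was thought to act as a strong acceptor, and the forecaster argued that it would form a push-pull arrangement with the methoxy group. Both effects should make the barrier clearly lower than in the unsubstituted ring, and the opening should release energy. From a strongly stabilized, exothermic opening the forecaster inferred an early transition state. It expected C5-C1 to be stretched only modestly beyond its length in the reactant, and the conrotation should be only partly advanced. The forecaster concluded with a figure for the barrier and one for the C5-C1 distance, and it placed its bet on the reactant side of the path by judging the transition state to be early.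

The height of the barrier comes next. What follows is free energy (low modes after Grimme, 1 atm) at ωB97M-V/def2-TZVP on geometries from B3LYP-D3(BJ)/def2-SVP in the gas phase wherever nothing else is named, with each barrier counted from the minimum at the reactant end of the path. The saddle point between the two structures has a single imaginary frequency of 584i cm-1. The calculation gives a barrier of 19.7 kcal/mol in free energy (low modes after Grimme, 1 atm) above the minimum at the reactant end of the path at ωB97M-V/def2-TZVP//B3LYP-D3(BJ)/def2-SVP in the gas phase. The blind forecast of 20.0 kcal/mol for the barrier in free energy (low modes after Grimme, 1 atm) above the minimum at the reactant end of the path at ωB97M-V/def2-TZVP//B3LYP-D3(BJ)/def2-SVP in the gas phase was 0.3 kcal/mol too high, which counts as a hit. The step as a whole comes with a -7.5 kcal/mol reaction energy in free energy (low modes after Grimme, 1 atm) between the minima at the two ends of the path at ωB97M-V/def2-TZVP//B3LYP-D3(BJ)/def2-SVP in the gas phase.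

Now the breaking bond. The optimised structures have C5-C1 at 1.59 Å at the reactant end of the path and C5-C1 at 2.04 Å at the transition state. The forecast of 2.05 Å for C5-C1 was 0.01 Å too long, which counts as a hit.

The remaining question concerns the electronic state of the bonds at the saddle point. The bond orders are of Wiberg's kind, in the IAO basis and the charges are IAO charges, at B3LYP-D3(BJ)/def2-SVP. The bond that breaks comes to a bond order of 0.43 for C5-C1 at the transition state. The bonds of the emerging chain carry a bond order of 1.28 for C5-C2, a bond order of 1.19 for C6-C1 and a bond order of 1.43 for C2-C6. C5-C1 has made 53% of its change in bond order. Along the path the bonds change in one stage.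

On the position of the saddle point along the path, the blind forecast that the transition state would be early does not hold: the transition state is central.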